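Which bonds change when this ring opens, and how high is the barrier at two levels of calculation?

Let's start by reading the groups off the drawing: `CC(=O)[C:3]1=[CH:9][C:4](=O)[C:7]1(C)C>>CC(=O)[C:3]([CH:9]=[C:4]=O)=[C:7](C)C`. As drawn, from left to right, this step is an electrocyclic ring opening of a cyclobutenone to a vinylketene.

Take the reactant one atom at a time. It is a four-membered carbon ring that runs from C3 to C9, on to C4, on to C7 and back to C3. The ring's carbon-carbon double bond joins C3 and C9. C3 carries an acetyl group, whose carbonyl stands outside the ring and is attached directly to that double bond. C9, the other end of the double bond, carries one hydrogen. C4 is the ring's carbonyl carbon: it bears a doubly bonded oxygen, and its two ring neighbours are C9 and C7. C7 is the saturated ring carbon and carries two methyl groups, which gives it four carbon neighbours: C3, C4 and the two methyl carbons.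

Now go around the ring and mark what changes. C4-C7 breaks, and this is the one bond lost in the step. C4-C9 rises to a double bond. C3-C7 rises to a double bond. C9-C3 drops to a single bond.

The product, `CC(=O)[C:3]([CH:9]=[C:4]=O)=[C:7](C)C`, is an open chain. C4 now bears two double bonds, one to its oxygen and one to C9, and this is the ketene unit. C9 bears its hydrogen and a single bond to C3. C3 bears the acetyl group and a new double bond to C7, and C7 ends the chain with its two methyl groups.

The geometries come from B3LYP-D3(BJ)/def2-SVP; the barriers, electronic energies in the gas phase, count from the reactant at its lowest located minimum. 30.5 kcal/mol at M06-2X/def2-TZVP, 31.8 kcal/mol at ωB97M-V/def2-TZVP: this step's barrier moves by +1.3 kcal/mol between the two. Over 578 steps of the class, computed alike, that change has a median of +0.8 kcal/mol; its middle eight tenths run from +0.4 kcal/mol to +1.2 kcal/mol: this step lies over the upper end of that span. A next step of this class computed alike: its barrier at M06-2X/def2-TZVP plus the class's median, give or take 0.4 kcal/mol, is what to expect at ωB97M-V/def2-TZVP: it held in eight of ten or more of these steps. Held against this step: the sum, 31.3 kcal/mol, lies 0.5 kcal/mol from the barrier at ωB97M-V/def2-TZVP, 31.8 kcal/mol: outside the allowance.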